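In `CCC[CH2:3][CH2:7][O:5][CH:6]=[O:4]>>CCC[CH:3]=[CH2:7].[O:5]=[CH:6][OH:4]`, H3-O4 has to be made while H3-C3 and C7-O5 have to be broken: what does that do to the molecules on each side?

The step drawn here, read from left to right, is an ester pyrolysis (syn elimination of an acid from a carboxylic or carbonic ester). On the left stands one molecule, `CCC[CH2:3][CH2:7][O:5][CH:6]=[O:4]`, pentyl formate, the ester of formic acid with a straight five-carbon alcohol. On the right stand two: `[CH2:7]=[CH:3]CCC`, a straight-chain terminal alkene of five carbons, and `[O:5]=[CH:6][OH:4]`, formic acid. H3 passes from C3 to O4, the carbonyl oxygen of the ester. C7-O5 is lost, and this parts the pentyl chain from the ester oxygen. C3-C7 rises to a double bond in the alkene. In the formate unit, O5-C6 rises to a double bond and C6-O4 drops to a single bond; O4 is then the hydroxyl oxygen of the acid and O5 its carbonyl oxygen. C3 carries a propyl chain and two hydrogens, H3 among them; C7 carries two hydrogens and O5; C6 carries one hydrogen.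

Only the level of the energy changes: the geometries are those of B3LYP-D3(BJ)/def2-SVP; the comparison is of electronic energies in the gas phase; a reaction energy is the difference between the separate, relaxed molecules of the two sides. This step's reaction energy reads 20.4 kcal/mol at B3LYP-D3(BJ)/def2-SVP and 15.4 kcal/mol at B3LYP-D3(BJ)/def2-TZVP: a shift of -5.0 kcal/mol. Among the 220 steps counted for this class, the shift has its median at -5.3 kcal/mol; -6.3 kcal/mol to -4.7 kcal/mol holds eight of ten; this step, one of those counted, lies inside that span. As to a further step of the class, take 5.3 kcal/mol off the value at B3LYP-D3(BJ)/def2-SVP, and the result estimates its reaction energy at B3LYP-D3(BJ)/def2-TZVP; the margin is 1.0 kcal/mol, that span's farthest reach from its median; what the margin covers is the shift's spread among the counted steps, not the error of either level. On this step: 20.4 kcal/mol less 5.3 kcal/mol gives 15.1 kcal/mol; at B3LYP-D3(BJ)/def2-TZVP the calculation gives 15.4 kcal/mol, a gap of 0.3 kcal/mol, inside the margin.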